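Notes to self, on what "the barrier" means for one saddle point. The drawing comes first: `Br[C:2]([CH:1]=[CH2:8])=[CH2:5].C1COC([CH:9]=[O:4])O1>>Br[C:2]1=[CH:1][CH2:8][O:4][C@H:9](C2OCCO2)[CH2:5]1`. A bromine sits on C2, an inner carbon of the diene, and the other inner carbon, C1, carries one hydrogen. C5 and C8 are the methylene ends. In the other molecule, the aldehyde carbon C9 carries a five-membered ring, and the ring carbon next to C9 stands between two oxygens. O4 is the aldehyde oxygen.

Reading across the arrow, C5-C9 and C8-O4 are the two new bonds. C9-O4 drops to a single bond, as do C5-C2 and C1-C8, and C2-C1 rises to a double bond. A six-membered ring closes that holds O4, and the bromine stays on C2. The step drawn here, read from left to right, is a hetero-Diels-Alder reaction of a diene with a heterodienophile. At the saddle point the reacting atoms form a ring of six atoms, and the transition state is endo.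

How high is this barrier? Which number belongs to which kind of energy, how far does the level of theory move it, and what does a solvent do?

The level is ωB97M-V/def2-TZVP//B3LYP-D3(BJ)/def2-SVP in the gas phase, the energies are given in electronic energy and a barrier is counted from the separated molecules, unless something else is named. On those terms the calculation gives a 19.6 kcal/mol barrier above the separated molecules, in electronic energy at ωB97M-V/def2-TZVP//B3LYP-D3(BJ)/def2-SVP in the gas phase.

Zero-point energy is the vibrational energy that a molecule keeps even in its ground state. Including it, the saddle point comes with a 21.6 kcal/mol barrier above the separated molecules, in electronic energy with zero-point energy at ωB97M-V/def2-TZVP//B3LYP-D3(BJ)/def2-SVP in the gas phase. Going on to enthalpy, the step has a 20.7 kcal/mol barrier above the separated molecules, in enthalpy at ωB97M-V/def2-TZVP//B3LYP-D3(BJ)/def2-SVP in the gas phase. Next is free energy, with a 35.4 kcal/mol barrier above the separated molecules, in free energy (harmonic, 1 atm) at ωB97M-V/def2-TZVP//B3LYP-D3(BJ)/def2-SVP in the gas phase. Handling the low modes differently brings a 35.9 kcal/mol barrier above the separated molecules, in free energy (low modes after Grimme, 1 atm) at ωB97M-V/def2-TZVP//B3LYP-D3(BJ)/def2-SVP in the gas phase. The last switch is the standard state, which brings a 33.5 kcal/mol barrier above the separated molecules, in free energy (harmonic, 1 M) at ωB97M-V/def2-TZVP//B3LYP-D3(BJ)/def2-SVP in the gas phase and a 34.0 kcal/mol barrier above the separated molecules, in free energy (low modes after Grimme, 1 M) at ωB97M-V/def2-TZVP//B3LYP-D3(BJ)/def2-SVP in the gas phase.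

Now the kind of energy stays put. What happens when the level alone changes? Keeping the structures of the saddle point and of the minima on both sides as B3LYP-D3(BJ)/def2-SVP gave them, the barrier in electronic energy above the separated molecules in the gas phase is 13.2 kcal/mol at B3LYP-D3(BJ)/def2-SVP, 12.8 kcal/mol at B3LYP-D3(BJ)/6-31G(d), 15.5 kcal/mol at M06-2X/6-31G(d), 15.2 kcal/mol at PBE0-D3(BJ)/def2-TZVP and 19.6 kcal/mol at ωB97M-V/def2-TZVP.

Each one can also be set against the geometry's own level. With B3LYP-D3(BJ)/def2-SVP as the reference, B3LYP-D3(BJ)/6-31G(d)//B3LYP-D3(BJ)/def2-SVP moves the barrier, counted from the separated molecules, by no more than 0.4 kcal/mol, in electronic energy in the gas phase: the two values count as about the same. The next comparison runs the same way: with B3LYP-D3(BJ)/def2-SVP as the reference, M06-2X/6-31G(d)//B3LYP-D3(BJ)/def2-SVP gives a barrier, counted from the separated molecules, that is 2.3 kcal/mol higher, in electronic energy in the gas phase. And for the third, with B3LYP-D3(BJ)/def2-SVP as the reference, PBE0-D3(BJ)/def2-TZVP//B3LYP-D3(BJ)/def2-SVP gives a barrier, counted from the separated molecules, that is 2.0 kcal/mol higher, in electronic energy in the gas phase.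

Last, the medium. How far does a solvent continuum move the barrier? For the polar case, going from the gas phase to a conductor-like polarizable continuum model of acetonitrile at B3LYP-D3(BJ)/def2-SVP, in electronic energy, raises the barrier, counted from the separated molecules, by 1.4 kcal/mol. The second model of that solvent runs the same way: going from the gas phase to the SMD (solvation model based on density) continuum model of acetonitrile at B3LYP-D3(BJ)/def2-SVP, in electronic energy, raises the barrier, counted from the separated molecules, by 1.1 kcal/mol. Then the other solvent: going from the gas phase to a conductor-like polarizable continuum model of toluene at B3LYP-D3(BJ)/def2-SVP, in electronic energy, moves the barrier, counted from the separated molecules, by 0.8 kcal/mol: the two values count as about the same. Its second model comes last: going from the gas phase to the SMD (solvation model based on density) continuum model of toluene at B3LYP-D3(BJ)/def2-SVP, in electronic energy, moves the barrier, counted from the separated molecules, by 0.7 kcal/mol: the two values count as about the same.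

The step ends with a reaction energy that comes to -25.1 kcal/mol between the minima at the two ends of the path, in electronic energy at ωB97M-V/def2-TZVP//B3LYP-D3(BJ)/def2-SVP in the gas phase. The same path shows a reaction energy that comes to -24.3 kcal/mol between the minima at the two ends of the path, in electronic energy at B3LYP-D3(BJ)/def2-SVP in the gas phase.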